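`C[C:4]1=[CH:6][CH2:8][S:5](=O)(=O)[CH2:2][CH:9]=[C:7]1CC#N`

A: S5 is a sulfonyl sulfur in a ring, with two oxygens on it and two methylene carbons beside it, C8 and C2.

B: And the next atoms along the ring?

A: C8 is bonded to C6 and C2 to C9, and each of those two carbons carries one hydrogen. C6 is double-bonded to C4, which bears a methyl group. C9 is double-bonded to C7, which bears a cyanomethyl group. C4 and C7 are joined by a single bond, which closes the loop. The ring as drawn has seven members.

B: Are the two sides of S5 alike?

A: Each side starts with a methylene carbon and goes on to a ring double bond, so the sides differ only in what sits on C4 and C7.

B: Write out the step.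

A: Here it is, with labels on the reacting atoms: `C[C:4]1=[CH:6][CH2:8][S:5](=O)(=O)[CH2:2][CH:9]=[C:7]1CC#N>>C/[C:4]([CH:6]=[CH2:8])=[C:7](\CC#N)[CH:9]=[CH2:2].O=[S:5]=O`

B: What kind of step is this?

A: The step drawn here, read from left to right, is a cheletropic loss of sulfur dioxide from a 2,7-dihydrothiepine 1,1-dioxide to a hexa-1,3,5-triene whose middle double bond is cis along the chain. In the triene that forms, the chain runs cis through the middle double bond, so the two other groups on that bond, one of them a methyl group, stand cis to each other; whether the bond is labelled E or Z depends only on the priority ranks of its groups.

B: Which bonds does the drawing change?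

A: For the numbers in this step, the bond orders are of Wiberg's kind, in the IAO basis. Two bonds break, C8-S5 and C2-S5, and S5 leaves with its two oxygens. C4-C7 rises to a double bond, C8-C6 and C9-C2 rise to double bonds, and C6-C4 and C7-C9 drop to single bonds.

B: Give the terms for the energies.

A: Here the level is B3LYP-D3(BJ)/def2-SVP in the gas phase, energies are told in electronic energy and a barrier is measured from the minimum at the reactant end of the path, save where something else is named.

B: Where do C8 and C2 stand from S5 at a point on the way up?

A: 24% of the way along the stretch of the path in which the bonds change, the electronic energy at B3LYP-D3(BJ)/def2-SVP in the gas phase lies 16.0 kcal/mol above the minimum at the reactant end of the path; C8-S5 measures 2.21 Å (bond order 0.47), C2-S5 measures 1.99 Å (0.60).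

B: Where does the transition state lie?

A: The transition state lies at 48% of the stretch of the path in which the bonds change.

B: How high is that barrier?

A: The climb comes out as a 22.4 kcal/mol barrier in electronic energy above the minimum at the reactant end of the path at B3LYP-D3(BJ)/def2-SVP in the gas phase. Beside it stands a 39.4 kcal/mol barrier in electronic energy above the minimum at the reactant end of the path at ωB97M-V/def2-TZVP//B3LYP-D3(BJ)/def2-SVP in the gas phase.

B: How far have the two breaking bonds changed at that place?

A: At the transition state the two breaking bonds stand, on average, at 66% of their change in bond order; under 40% counts as early and over 60% as late, so it is late; the per cent of the stretch measures something else, the place on the way.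

B: Take C8-S5 and C2-S5 once more. What do they measure at the next point along the path?

A: 50% of the way along the stretch of the path in which the bonds change, the electronic energy at B3LYP-D3(BJ)/def2-SVP in the gas phase lies 22.3 kcal/mol above the minimum at the reactant end of the path; C8-S5 measures 2.53 Å (bond order 0.18), C2-S5 measures 2.32 Å (0.28). The path goes on beyond the point at 50% of that stretch: the energy there is still 7.5 kcal/mol above the minimum at the product end of the path. The calculation gives a reaction energy of 14.8 kcal/mol in electronic energy between the minima at the two ends of the path at B3LYP-D3(BJ)/def2-SVP in the gas phase. B3LYP-D3(BJ)/def2-SVP puts this step's reaction energy too low: on the same geometries ωB97M-V/def2-TZVP gives +24.3 kcal/mol.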